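Which bonds change in the step `CC(=O)OC[S@@:2](=O)[O:8][CH2:4][C:9]#[CH:5]>>CC(=O)OC[S:2](=O)([CH:5]=[C:9]=[CH2:4])=[O:8]`, and how does its barrier stand among the steps of its class?

Sulfur S2 carries three groups as drawn: a doubly bonded oxygen, an acetoxymethyl group attached through its methylene carbon, and the singly bonded oxygen O8. O8 is bonded to the methylene carbon C4, C4 is bonded to the alkyne carbon C9, and C9 is joined by a triple bond to the terminal carbon C5, which bears one hydrogen. S2 is drawn as a stereocentre. As drawn, from left to right, this step is a [2,3] rearrangement of a propargyl sulfinate to an allenyl sulfone. C5-S2 forms, a new bond from sulfur to the terminal carbon, and C4-O8 breaks. At the saddle point, S2, O8, C4, C9 and C5 form a ring of five atoms. In the product, O8 is doubly bonded to S2, which now bears two doubly bonded oxygens and is no stereocentre. C9 carries a double bond to each side: one to C4, now a methylene end, and one to C5, which bears S2 and one hydrogen.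

Gas phase, electronic energies, barriers from the reactant at its lowest located minimum; the geometries come from B3LYP-D3(BJ)/def2-SVP. This step's barrier reads 30.2 kcal/mol at M06-2X/def2-TZVP and 26.9 kcal/mol at ωB97M-V/def2-TZVP, a move by -3.3 kcal/mol. The median move among 85 steps of its class computed alike is -2.7 kcal/mol; eight of ten of those steps lie between -3.8 kcal/mol and -1.9 kcal/mol: this step lies inside that span. Take what M06-2X/def2-TZVP gives for the barrier of a next step computed alike, add the class's median, and the result estimates the ωB97M-V/def2-TZVP barrier within an allowance of 1.1 kcal/mol: eight of ten or more of the steps counted came within the allowance. With nothing added this step's barriers at M06-2X/def2-TZVP and at ωB97M-V/def2-TZVP lie 3.3 kcal/mol apart; the median puts the sum at 27.5 kcal/mol, a distance of 0.6 kcal/mol: within the allowance. This step is itself among the 85 steps counted.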